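A trifluoromethyl group and two methyl groups sit on or next to the reacting carbons in `C[C@H]1[C@H](C(F)(F)F)[C@@H:8]2[N:1]=[N:2][C@@:7]1(C)[N:9]=[N:5]2>>C[C@H]1[C@H](C(F)(F)F)[CH:8]=[N:1][N:2]=[C:7]1C.[N:5]#[N:9]`. C8 bears a hydrogen, and its ring neighbour carries the trifluoromethyl group; C7 bears one methyl group, and its ring neighbour carries the other. The step drawn here, read from left to right, is a retro-Diels-Alder loss of dinitrogen from the bicyclic adduct of an azine and an alkene. In the reactant `C[C@H]1[C@H](C(F)(F)F)[C@H:8]2[N:5]=[N:9][C@:7]1(C)[N:2]=[N:1]2`, the bridgeheads C8 and C7 are linked by three bridges of two atoms each: N1 and N2 joined by a double bond, N9 and N5 joined by a double bond, and the two substituted ring carbons joined by a single bond. The bonds C7-N9 and N5-C8 break, and N9-N5 rises to a triple bond in the departing dinitrogen, `N#N`. The six-membered ring of `C[C:7]1=[N:2][N:1]=[CH:8][C@@H](C(F)(F)F)[C@@H]1C` remains, with new bond orders: C8-N1 rises to a double bond at the carbon bearing the hydrogen, C7-N2 rises to a double bond at the carbon bearing the methyl group, and N1-N2 drops to a single bond. Gas phase, electronic energies, barriers from the reactant at its lowest located minimum; the geometries come from B3LYP-D3(BJ)/def2-SVP. At B3LYP/def2-SVP this step's barrier is 9.1 kcal/mol, at B3LYP-D3(BJ)/def2-SVP 9.4 kcal/mol: a move by +0.3 kcal/mol. Over 376 steps of the class, computed alike, that change has a median of +0.3 kcal/mol; its middle eight tenths run from +0.1 kcal/mol to +0.6 kcal/mol: this step lies inside that span. The class's median move is small, +0.3 kcal/mol, so it is the allowance that counts; the barrier at B3LYP-D3(BJ)/def2-SVP of a next step computed alike is estimated by its barrier at B3LYP/def2-SVP with the class's median added, give or take 0.3 kcal/mol: the sum lay that near in eight of ten or more of the steps counted. This step itself: 9.1 kcal/mol at B3LYP/def2-SVP against 9.4 kcal/mol at B3LYP-D3(BJ)/def2-SVP, 0.3 kcal/mol apart; with the median added 9.4 kcal/mol, 0.0 kcal/mol apart: within the allowance. The 376 steps counted include this step.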